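`C[C:7]([CH:3]=[CH2:1])=[CH2:8].C1CC1[CH:9]=[O:6]`

The varied group, methyl or cyano, sits on C7 of the diene: `[CH2:1]=[CH:3][C:7](=[CH2:8])C` in the methyl member, `[CH2:1]=[CH:3][C:7](=[CH2:8])C#N` in the cyano member. C7 takes on no new partner, but it stands next to C8, one of the two diene ends. The other end is C1, and C3 lies between C1 and C7. The partner is the aldehyde `[O:6]=[CH:9]C1CC1`, with its cyclopropyl ring on C9 and O6 as its oxygen. Two new bonds form, C1-C9 and C8-O6, and a ring of six atoms closes. C3-C7 rises to a double bond, while C1-C3, C7-C8 and C9-O6 each drop to a single bond.

What should the group on C7 do to the barrier? The forecaster reasoned that O6 would be the nucleophilic end of the carbonyl. The forecaster pictured C8 of the cyano diene as an electrophilic outer carbon that would pass developing negative charge onto C7 and the cyano group. The forecaster judged the methyl diene a mismatched case, with C8 made nucleophilic and forced to bond to a nucleophilic oxygen. The forecaster concluded that the cyano member would have the lower barrier and expected a definite gap between the two.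

What follows is electronic energy at ωB97M-V/def2-TZVP on geometries from B3LYP-D3(BJ)/def2-SVP in the gas phase wherever nothing else is named, with each barrier counted from the separated molecules. The blind forecast that the cyano member would have the lower barrier holds: the barrier in electronic energy above the separated molecules at ωB97M-V/def2-TZVP//B3LYP-D3(BJ)/def2-SVP in the gas phase for the cyano member, 26.9 kcal/mol, is lower than that for the methyl member, 30.6 kcal/mol. As to the size of the gap, the blind forecast of 3.0 kcal/mol for the gap by which the cyano member would lie below the other, both barriers taken in electronic energy above the separated molecules at ωB97M-V/def2-TZVP//B3LYP-D3(BJ)/def2-SVP in the gas phase, came out 0.7 kcal/mol too small, which counts as a hit.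

How far apart do the two barriers stand? The barrier in electronic energy above the separated molecules at ωB97M-V/def2-TZVP//B3LYP-D3(BJ)/def2-SVP in the gas phase of the cyano member lies 3.7 kcal/mol below that of the methyl member.

What happens at the saddle point itself? Charges are IAO charges and bond orders are Wiberg bond orders in the IAO basis, at B3LYP-D3(BJ)/def2-SVP. The transition state is central in both members. The bond next to the varied group is C8-O6, and its partner in the ring closure is C1-C9. Of this pair, C8-O6 and C1-C9 are about equally far along at the transition state of the cyano member.

How evenly do the bonds change in each member? The synchronicity at the transition state of the methyl member, 0.89, is smaller than that at the transition state of the cyano member, 0.95. The two members are about the same in the mean share of their change in bond order that the two forming bonds have made, the charge on C1 and the charge on C9, all at the transition state.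

What of the two ends of C8-O6? At the carbon end, the charge on C8 at the transition state of the cyano member, -0.10 e, is more positive than that at the transition state of the methyl member, -0.13 e. At the oxygen end, the charge on O6 at the transition state of the cyano member, -0.41 e, is more positive than that at the transition state of the methyl member, -0.44 e.

Where does the step end? The reaction energy in electronic energy between the separate, relaxed molecules of the two sides at ωB97M-V/def2-TZVP//B3LYP-D3(BJ)/def2-SVP in the gas phase for the methyl member, -24.7 kcal/mol, is higher than that for the cyano member, -25.9 kcal/mol.

A last pair of barriers stands beside these: the barrier in electronic energy above the separated molecules at B3LYP-D3(BJ)/def2-SVP in the gas phase for the methyl member, 25.4 kcal/mol, is higher than that for the cyano member, 21.9 kcal/mol.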